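`CC(C)/[C:9](C)=[S+:4]/[O-:3].COC(=O)[CH:8]=[CH2:6]`

How high is the barrier of the step below, and from which starting point and at which level of theory is that height counted?

The ring of five atoms in which the bonds change at the transition state runs through C9, S4 and O3 of one molecule and C6 and C8 of the other, in the reaction `CC(C)/[C:9](C)=[S+:4]/[O-:3].COC(=O)[CH:8]=[CH2:6]>>COC(=O)[C@@H:8]1[O:3][S:4][C@@:9](C)(C(C)C)[CH2:6]1`. As drawn, from left to right, this step is a 1,3-dipolar cycloaddition of a sulfine (a thiocarbonyl oxide) to an alkene. C9-C6 and O3-C8 are the new bonds. C9-S4 drops to a single bond, and C6-C8 drops to a single bond. The ester group stands on C8, while C9 carries a methyl and an isopropyl group. The transition state is exo, with the ester carbonyl group s-cis to the reacting C6-C8 double bond.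

Three questions are open. How high is this saddle point? Above which minimum is that height taken? What happens to it when the geometries stay and the level of theory alone is changed?

What follows is electronic energy at ωB97M-V/def2-TZVP on geometries from B3LYP-D3(BJ)/def2-SVP in the gas phase wherever nothing else is named, with each barrier counted from the separated molecules. Above the two free molecules, the step has a barrier of 22.0 kcal/mol in electronic energy above the separated molecules at ωB97M-V/def2-TZVP//B3LYP-D3(BJ)/def2-SVP in the gas phase.

The two partners also form a complex, and that minimum is a second starting point of the count. Counted from it, the same saddle point has a barrier of 27.5 kcal/mol in electronic energy above the complex of the two partners at ωB97M-V/def2-TZVP//B3LYP-D3(BJ)/def2-SVP in the gas phase. How far apart do the two zeros lie at the level of the geometries? Counted from the complex of the two partners the barrier in electronic energy at B3LYP-D3(BJ)/def2-SVP in the gas phase is 9.0 kcal/mol higher than counted from the separated molecules. The depth of the complex is no sharp number here: in a double-zeta basis close partners borrow each other's basis functions, and that lowers both the complex and the transition state by a few kcal/mol against the separated molecules.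

Now the level of theory, with every structure kept as it is. The barrier in electronic energy above the separated molecules in the gas phase, always with the saddle point and the minima on both sides as optimised at B3LYP-D3(BJ)/def2-SVP, comes to 10.4 kcal/mol at B3LYP-D3(BJ)/def2-SVP, 21.0 kcal/mol at B3LYP/6-31G(d), 13.3 kcal/mol at M06-2X/6-31G(d), 18.7 kcal/mol at PBE0-D3(BJ)/def2-TZVP and 22.0 kcal/mol at ωB97M-V/def2-TZVP. Taken level by level, set against B3LYP-D3(BJ)/def2-SVP, B3LYP/6-31G(d)//B3LYP-D3(BJ)/def2-SVP raises the barrier, counted from the separated molecules, by 10.6 kcal/mol, both in electronic energy in the gas phase. In the same way, set against B3LYP-D3(BJ)/def2-SVP, M06-2X/6-31G(d)//B3LYP-D3(BJ)/def2-SVP raises the barrier, counted from the separated molecules, by 2.9 kcal/mol, both in electronic energy in the gas phase. Likewise, set against B3LYP-D3(BJ)/def2-SVP, PBE0-D3(BJ)/def2-TZVP//B3LYP-D3(BJ)/def2-SVP raises the barrier, counted from the separated molecules, by 8.3 kcal/mol, both in electronic energy in the gas phase.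

Where does the step lead? The product is `COC(=O)[C@H:8]1[CH2:6][C@:9](C)(C(C)C)[S:4][O:3]1`, a ring of five atoms with sulfur and oxygen bonded to each other and the ester group on C8. The calculation gives a reaction energy of -20.4 kcal/mol in electronic energy between the minima at the two ends of the path at ωB97M-V/def2-TZVP//B3LYP-D3(BJ)/def2-SVP in the gas phase. The same path has a reaction energy of -24.2 kcal/mol in electronic energy between the minima at the two ends of the path at B3LYP-D3(BJ)/def2-SVP in the gas phase.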